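On seeing `[CH2:2]=[N:3][O:8][C:5](C)(C)[NH2:4]`, the forecaster thought of a fragmentation through a ring of six reacting atoms. The structures as drawn show what has to happen. H4 sits on the amino nitrogen N4, which is bonded to C5. C5 also bears two methyl groups and O8. O8 is bonded to N3, and N3 is doubly bonded to the methylene carbon C2. In the step `C[C:5](C)([O:8][N:3]=[CH2:2])[NH2:4]>>[CH3:2][N:3]=[O:8].C[C:5](C)=[NH:4]` the bond C2-H4 forms, H4-N4 breaks and O8-C5 breaks. C5-N4 rises to a double bond, N3-O8 rises to a double bond, and C2-N3 drops to a single bond. The two fragments are `CN=O` and `CC(C)=N`.

The forecaster reasoned that the lone pair on the amino nitrogen would assist the stretching of the carbon-oxygen bond. It reasoned that the two methyl groups would stabilise the developing imine carbon. The cleavage at C5 was therefore expected to be easy and to run somewhat in front of the hydrogen shift. The transfer of hydrogen from nitrogen to carbon was expected to be costly, since the forecaster judged carbon a poor acceptor of hydrogen. The forecaster pictured the migrating hydrogen roughly midway between its two partners, and the carbon-oxygen bond was expected to be already stretched at that point. The nitroso fragment was thought to be rich in energy, so the forecaster expected little thermodynamic push. The barrier should then lie above those of cationic fragmentations and below that of an all-carbon analogue. With one bond in front and one in the rear, the forecaster concluded that the transition state would be central.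

The geometry comes next. At the start of the path the calculation gives H4-N4 at 1.02 Å at the reactant end of the path and O8-C5 at 1.49 Å. The saddle point of the calculation shows lengths of 1.44 Å for C2-H4 and 1.26 Å for H4-N4 and 2.46 Å for O8-C5 at the transition state. On the far side the calculation gives C2-H4 at 1.11 Å at the product end of the path.

How far has each bond changed at the saddle point? A convention is needed here: the bond orders are of Wiberg's kind, in the IAO basis and the charges are IAO charges, at B3LYP-D3(BJ)/def2-SVP. For the two breaking bonds, the bond order of O8-C5 at the transition state, 0.11, is smaller than that of H4-N4, 0.49. The calculation gives, for the new bond, C2-H4 with a bond order of 0.38 at the transition state. In terms of progress, O8-C5 has made 87% of its change in bond order, while H4-N4 has made 47% of its change in bond order. For the bond to carbon, C2-H4 has made 42% of its change in bond order. Over all three, on average the three forming and breaking bonds stand at 59% of their change in bond order. The bonds that only shift their order are described by C5-N4 with a bond order of 1.65, N3-O8 with a bond order of 1.57 and C2-N3 with a bond order of 1.34.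

The sequence along the whole path is the next question. According to the calculation, the path has a single stage. Within it, along the path O8-C5 changes before H4-N4, and along the path C2-H4 lags behind O8-C5. For the hydrogen itself, along the path H4-N4 and C2-H4 change together.

The charges tell where electron density goes while C5 and O8 separate. On oxygen the calculation gives -0.29 e on O8 at the reactant end of the path and -0.42 e on O8 at the transition state. On the amino nitrogen it gives -0.53 e on N4 at the reactant end of the path and -0.38 e on N4 at the transition state. The accepting carbon carries -0.21 e on C2 at the reactant end of the path and -0.33 e on C2 at the transition state. The migrating hydrogen carries 0.24 e on H4 at the reactant end of the path and 0.23 e on H4 at the transition state.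

Only now do the energies enter, and their convention is fixed once: unless something else is named, an energy here is an electronic energy at ωB97M-V/def2-TZVP on geometries from B3LYP-D3(BJ)/def2-SVP in the gas phase, and a barrier is counted from the minimum at the reactant end of the path. The calculation gives a barrier of 37.0 kcal/mol in electronic energy above the minimum at the reactant end of the path at ωB97M-V/def2-TZVP//B3LYP-D3(BJ)/def2-SVP in the gas phase. For the step as a whole it gives a reaction energy of 13.2 kcal/mol in electronic energy between the minima at the two ends of the path at ωB97M-V/def2-TZVP//B3LYP-D3(BJ)/def2-SVP in the gas phase.

The verdicts go item by item. On the height of the barrier: the blind forecast of 35.0 kcal/mol for the barrier in electronic energy above the minimum at the reactant end of the path at ωB97M-V/def2-TZVP//B3LYP-D3(BJ)/def2-SVP in the gas phase came out 2.0 kcal/mol too low, which counts as a hit. On the new bond to carbon: the blind forecast of 1.40 Å for C2-H4 at the transition state came out 0.04 Å too short, which counts as a hit. On the breaking bond at C5: the forecast of 1.95 Å for O8-C5 came out 0.51 Å too short. On the position of the saddle point: the blind forecast that the transition state would be central holds: the saddle point is central.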